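Let us start with what you can read straight off the drawing. Here is the step on the board: `CO[B:8](OC)[CH2:2][C:1]#[C:4]C(F)F.FC(F)(F)[CH:3]=[O:6]>>CO[B:8](OC)[O:6][C@H:3](C(F)(F)F)[C:4](C(F)F)=[C:1]=[CH2:2]`. Take the boron compound on the left. B8 carries two methoxy groups and the methylene carbon C2. C2 is bonded to C1 of a triple bond, and the other end of that triple bond, C4, bears the difluoromethyl group. Now the second molecule. C3 is the carbonyl carbon, it bears the trifluoromethyl group and one hydrogen, and O6 is its oxygen.

The step drawn here, read from left to right, is a propargylboration of an aldehyde, in which the far end of the triple bond takes the carbonyl carbon over a ring of six.

Now compare the two sides atom by atom. C4-C3 forms. B8-O6 forms. C2-B8 breaks. That makes two new bonds and one lost bond, and the drawing shows you the rest of the change as well. O6-C3 drops to a single bond. C1-C2 rises to a double bond. C4-C1 is a triple bond on the left and a double bond on the right. So C1 ends up with double bonds to both of its neighbours, C2 and C4. On the right, B8 holds three oxygens, and C3 is a stereocentre with its hydrogen, the trifluoromethyl group, O6 and C4.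

All of that is bookkeeping from the drawing. What the drawing leaves open is the course of these changes along the path, and for that you need a calculation. For what comes, note that the level is B3LYP-D3(BJ)/def2-SVP in the gas phase, the energies are given in electronic energy and a barrier is counted from the complex of the two partners, unless something else is named. Note too that the bond orders are of Wiberg's kind, in the IAO basis.

Where does the transition state lie? The transition state lies at 47% of the stretch of the path in which the bonds change. The reacting atoms there form a ring of six: B8, O6, C3, C4, C1 and C2. Put your eye on C4-C3, B8-O6 and C2-B8, and you find that at 47% of the stretch of the path in which the bonds change, the electronic energy at B3LYP-D3(BJ)/def2-SVP in the gas phase is 12.1 kcal/mol above the complex of the two partners, with C4-C3 at 2.37 Å (bond order 0.22), B8-O6 at 1.64 Å (0.57), C2-B8 at 1.72 Å (0.69).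

Which of the two new bonds has come further at the transition state? B8-O6 is further along than C4-C3 at the transition state. And C2-B8 beside B8-O6? At the transition state, C2-B8 is less advanced than B8-O6. How far have the bond changes come on average? Judged by how far the bond changes have come at the transition state, 33% on average (under 40% early, over 60% late), the transition state is early; the per cent of the stretch says where it lies on the way, which is another measure.

How high is the barrier? The calculation gives a 12.1 kcal/mol barrier at B3LYP-D3(BJ)/def2-SVP in the gas phase, in electronic energy, above the complex of the two partners. Beside it stands a 14.9 kcal/mol barrier at ωB97M-V/def2-TZVP//B3LYP-D3(BJ)/def2-SVP in the gas phase, in electronic energy, above the complex of the two partners.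

Do C4-C3 and C2-B8 change together or one after the other? Along the path C4-C3 and C2-B8 change together. For the path as a whole, along the path the bonds change in one stage.

Go on along the path and keep your eye on C2-B8 and C4-C3: at 99% of the stretch of the path in which the bonds change, the electronic energy at B3LYP-D3(BJ)/def2-SVP in the gas phase is 25.2 kcal/mol below the complex of the two partners, with C4-C3 at 1.60 Å (bond order 0.91), B8-O6 at 1.39 Å (1.02), C2-B8 at 2.44 Å (0.08).

The path goes on beyond the point at 99% of that stretch: the energy there is still 21.8 kcal/mol above the minimum at the product end of the path. The step as a whole comes out with a reaction energy of -47.0 kcal/mol at B3LYP-D3(BJ)/def2-SVP in the gas phase, in electronic energy, between the minima at the two ends of the path.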